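Look at what sits on the reacting atoms of `COC(=O)C[C:7](=[O:6])[CH:9]=[C:2]=[O:3].[CH:10]#[CH:5]>>COC(=O)C[c:7]1[o:6][cH:10][cH:5][c:2](=[O:3])[cH:9]1`. As drawn, from left to right, this step is a [4+2] cycloaddition of an alpha-oxoketene with an alkyne to a 4H-pyran-4-one.

What do you find at each reacting atom? In the oxoketene, C2 is the ketene carbon, double-bonded to O3 and to C9. C9 carries one hydrogen and links C2 to C7, the ketone carbon that bears O6. C7 also carries a methylene group, and that methylene is bonded to a methyl ester group. And the other molecule? In the alkyne, a triple bond joins C10 and C5, and each of these carbons carries one hydrogen and no substituent. Which bonds must change? Two bonds form: O6-C10 joins the ketone oxygen to one alkyne carbon, and C2-C5 joins the ketene carbon to the other. Now count the atoms of the product: C7, O6, C10, C5, C2 and C9 make a six-membered ring. In that ring, O6-C7 drops to a single bond, C9-C2 drops to a single bond, C7-C9 rises to a double bond, and the triple bond C10-C5 drops to a double bond.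

Every barrier here is an electronic energy at B3LYP-D3(BJ)/def2-SVP; each barrier stands above the separated molecules; a solvent model enters by single points alone, on the geometries optimised in the gas phase. In the gas phase this step's barrier is 15.3 kcal/mol; in a conductor-like polarizable continuum model of acetonitrile it is 17.8 kcal/mol, a shift of +2.5 kcal/mol with the change of medium. In the class as counted, 277 steps, the same change of medium shifts the barrier by +2.6 kcal/mol in the median, and by +1.4 kcal/mol to +3.3 kcal/mol in eight of ten; this step belongs to those counted and lies within that span. As for a further step of this class, add 2.6 kcal/mol to the value in the gas phase, and the result estimates that step's barrier in the conductor-like model of acetonitrile; the margin on that is 1.2 kcal/mol (so far does the span reach from its median); no error of a continuum model is in that margin, only the spread of the shift. On the present step 15.3 kcal/mol plus 2.6 kcal/mol comes out at 17.9 kcal/mol; in the conductor-like model of acetonitrile the calculation finds 17.8 kcal/mol; the two lie 0.1 kcal/mol apart, inside the margin; had nothing been added, 2.5 kcal/mol would lie between the two. This step's gas-phase barrier is better taken from ωB97M-V/def2-TZVP, which on the same geometries gives 23.1 kcal/mol.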